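I start with what is drawn: `C[N-:8][N+:2]#[C:3]c1ccccc1.OC[C:9]#[CH:5]>>C[n:8]1[n:2][c:3](-c2ccccc2)[c:9](CO)[cH:5]1`. A methyl group sits on N8, which carries the formal minus charge. N2 carries the formal plus charge and has no substituent. A phenyl ring sits on C3. On the other partner, C9 carries the hydroxymethyl group and C5 carries a hydrogen. C9 and C5 are the two carbons of the triple bond. Two bonds form: C3-C9 and N8-C5. That closes one ring through N8, N2, C3, C9 and C5. The methyl group stays on N8 and C5 keeps its hydrogen. The phenyl ring stands on C3 and the hydroxymethyl group stands on C9, so those two groups end up on neighbouring ring carbons. I commit to that reading of the atoms.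

The step drawn here, read from left to right, is a 1,3-dipolar cycloaddition of a nitrile imine to an alkyne.

Now, what should the structures cost and pay? The forecaster judged the alkyne to be essentially unactivated. The forecaster reasoned that the barrier would be set mainly by the cost of bending the linear dipole and the linear alkyne toward the ring. The forecaster argued that joining C3 to C9 would put the two larger groups side by side. That pairing should push the barrier somewhat above what a nitrile imine would normally need with a terminal alkyne. For the overall energy, the forecaster reasoned that one carbon-carbon pi bond and a high-energy dipole would be traded for two new bonds and an aromatic ring. The step should therefore run very strongly downhill.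

Now I need real numbers. What follows is electronic energy at ωB97M-V/def2-TZVP on geometries from B3LYP-D3(BJ)/def2-SVP in the gas phase, with each barrier counted from the complex of the two partners, wherever nothing else is named. For this saddle point the calculation gives a barrier of 9.1 kcal/mol at ωB97M-V/def2-TZVP//B3LYP-D3(BJ)/def2-SVP in the gas phase, in electronic energy, above the complex of the two partners. The blind forecast of 14.0 kcal/mol for the barrier in electronic energy above the complex of the two partners at ωB97M-V/def2-TZVP//B3LYP-D3(BJ)/def2-SVP in the gas phase turned out 4.9 kcal/mol too high.

Next I keep the structures fixed and change only the method. With the saddle point and the minima on both sides kept as optimised at B3LYP-D3(BJ)/def2-SVP, the barrier in electronic energy above the complex of the two partners in the gas phase comes to 7.1 kcal/mol at B3LYP-D3(BJ)/def2-SVP, 6.5 kcal/mol at PBE0-D3(BJ)/def2-SVP, 9.5 kcal/mol at ωB97X-D/6-311+G(d,p), 10.5 kcal/mol at ωB97X-D/def2-TZVP and 9.1 kcal/mol at ωB97M-V/def2-TZVP. I take each one against the level that made the geometries. Going from B3LYP-D3(BJ)/def2-SVP to PBE0-D3(BJ)/def2-SVP//B3LYP-D3(BJ)/def2-SVP, in electronic energy in the gas phase, moves the barrier, counted from the complex of the two partners, by 0.6 kcal/mol: the two values count as about the same. Second comparison: going from B3LYP-D3(BJ)/def2-SVP to ωB97X-D/6-311+G(d,p)//B3LYP-D3(BJ)/def2-SVP, in electronic energy in the gas phase, raises the barrier, counted from the complex of the two partners, by 2.4 kcal/mol. Third comparison: going from B3LYP-D3(BJ)/def2-SVP to ωB97X-D/def2-TZVP//B3LYP-D3(BJ)/def2-SVP, in electronic energy in the gas phase, raises the barrier, counted from the complex of the two partners, by 3.4 kcal/mol.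

I turn to the medium last, and four continuum settings remain. First, the barrier, counted from the complex of the two partners, moves by 0.7 kcal/mol on the way from the gas phase into a conductor-like polarizable continuum model of acetonitrile, at B3LYP-D3(BJ)/def2-SVP, in electronic energy: the two values count as about the same. Second, the barrier, counted from the complex of the two partners, moves by 0.8 kcal/mol on the way from the gas phase into the SMD (solvation model based on density) continuum model of acetonitrile, at B3LYP-D3(BJ)/def2-SVP, in electronic energy: the two values count as about the same. Third, the barrier, counted from the complex of the two partners, moves by 0.4 kcal/mol on the way from the gas phase into a conductor-like polarizable continuum model of toluene, at B3LYP-D3(BJ)/def2-SVP, in electronic energy: the two values count as about the same. Fourth, the barrier, counted from the complex of the two partners, moves by 0.5 kcal/mol on the way from the gas phase into the SMD (solvation model based on density) continuum model of toluene, at B3LYP-D3(BJ)/def2-SVP, in electronic energy: the two values count as about the same.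

Where does the step lead? The path ends with a reaction energy of -108.1 kcal/mol at B3LYP-D3(BJ)/def2-SVP in the gas phase, in electronic energy, between the minima at the two ends of the path. The calculation also gives a reaction energy of -110.8 kcal/mol at ωB97M-V/def2-TZVP//B3LYP-D3(BJ)/def2-SVP in the gas phase, in electronic energy, between the minima at the two ends of the path. The blind forecast of -77.0 kcal/mol for the reaction energy in electronic energy between the minima at the two ends of the path at ωB97M-V/def2-TZVP//B3LYP-D3(BJ)/def2-SVP in the gas phase turned out 33.8 kcal/mol too high.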